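`C[C:6]#[N+:2][CH2-:8].COc1ccccc1[C:5]#[C:9]C`

You have two bonds to make in this step, C6-C9 and C8-C5, and here is the reaction as drawn: `C[C:6]#[N+:2][CH2-:8].COc1ccccc1[C:5]#[C:9]C>>COc1ccccc1[C:5]1=[C:9](C)[C:6](C)=[N:2][CH2:8]1`. The step drawn here, read from left to right, is a 1,3-dipolar cycloaddition of a nitrile ylide to an alkyne.

What does each molecule bring? The nitrile ylide offers a chain of three atoms, C6, N2 and C8. C6 carries a methyl group and is drawn triple-bonded to N2. N2 bears the formal positive charge and is singly bonded to C8, a methylene end with the formal negative charge. In the alkyne, the triple bond runs between C5 and C9. C9 carries a methyl group, and C5 carries a phenyl ring with a methoxy group on the ring carbon next to the point of attachment.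

Which bonds have to break outright? None, as drawn: C6-N2 and C9-C5 are each drawn triple on the left and double on the right.

Which end joins which? C6 bonds to C9, and the methylene end C8 bonds to C5. At the saddle point these reacting atoms form a ring of five atoms.

Now look at the product. You find a new five-membered ring of four carbons and one nitrogen, and N2 and C8 are now neutral. C5 bears the aryl ring, C9 and C6 bear a methyl group each, and C8 bears two hydrogens.

Barriers from the separated molecules, in electronic energy, in the gas phase, on geometries optimised at B3LYP-D3(BJ)/def2-SVP. The barrier of this step: 6.2 kcal/mol at B3LYP-D3(BJ)/def2-SVP; 9.4 kcal/mol at ωB97M-V/def2-TZVP; the move, +3.2 kcal/mol. The 143 steps of its class computed alike show +2.8 kcal/mol in the median for that change, eight of ten between +2.2 kcal/mol and +3.5 kcal/mol: this step lies inside that span. For a next step computed alike expect the barrier at ωB97M-V/def2-TZVP within 0.7 kcal/mol of its barrier at B3LYP-D3(BJ)/def2-SVP plus the class's median: the sum lay that near in eight of ten or more of the steps counted. With nothing added this step's barriers at B3LYP-D3(BJ)/def2-SVP and at ωB97M-V/def2-TZVP lie 3.2 kcal/mol apart; with the median added the sum reads 9.0 kcal/mol and misses by 0.4 kcal/mol: within the allowance. This step is one of the 143 steps counted.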